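What could the forecaster see? It saw the structures, the bonds that change, the level and the medium. It saw no number of the calculation. Here is the drawing it had: `CC(=O)[C:6]([C:8](C)=[O:5])=[C:9]=[O:2].CO[C:10]#[CH:7]>>CO[c:10]1[o:5][c:8](C)[c:6](C(C)=O)[c:9](=[O:2])[cH:7]1`.

As drawn, from left to right, this step is a [4+2] cycloaddition of an alpha-oxoketene with an alkyne to a 4H-pyran-4-one.

Partner A is `CC(=O)[C:6](=[C:9]=[O:2])[C:8](C)=[O:5]`, which bears O2, O5, C6, C8 and C9, and partner B is `[CH:7]#[C:10]OC`, which bears C7 and C10.

I start with the atoms. C6 carries two acetyl groups and the ketene carbon C9. O5 is the carbonyl oxygen of one of those acetyl groups. Partner B carries a methoxy group on C10, and C7 is its terminal carbon with the hydrogen. Two bonds form: O5-C10 and C9-C7. The product holds a six-membered ring. That much is plain from the drawing.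

Now the forecaster's reasoning, step by step. The forecaster reasoned that partner A would act as a four-atom unit through O5, C8, C6 and C9. It reasoned that the whole of partner A would be electron poor, with C9 as a hard electrophilic site. The forecaster thought that the methoxy group would push electron density onto C7. It expected C7 to reach for C9 first, while O5 would only loosely approach C10. The forecaster argued that the second bond would form largely after the transition state. It expected the C9-C7 distance to be moderately shortened and the O5-C10 distance to stay long. The forecaster reasoned that the step should be strongly exothermic because the product would gain an aromatic ring and shed the cumulene. It expected a low barrier because the ketene carbon and the alkyne both looked so reactive. The forecaster concluded that a low barrier to so exothermic a step should place the transition state early.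

Now I open the calculation. I will take it in a fixed order: geometry, bond orders, orbitals, energies. One thing at a time.

The optimised saddle point has a single imaginary frequency of 244i cm-1. The path has a single stage.

Geometry, then. I begin with the bond between the ketene carbon and the terminal alkyne carbon. The calculation has C9-C7 at 2.10 Å at the transition state. The forecast of 2.15 Å for C9-C7 was 0.05 Å too long, which counts as a hit.

I move to the bond from the carbonyl oxygen to the methoxy-bearing carbon. Here the structure has O5-C10 at 2.62 Å. The forecast of 2.75 Å for O5-C10 was 0.13 Å too long, which counts as a hit.

I want the end of the path for scale. The closed ring has C9-C7 at 1.46 Å at the product end of the path and O5-C10 at 1.35 Å.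

Distances alone leave me short of a measure of bonding, so I turn to bond orders. Bond orders are Wiberg bond orders in the IAO basis and charges are IAO charges, at B3LYP-D3(BJ)/def2-SVP. The saddle point has C9-C7 with a bond order of 0.32 at the transition state and O5-C10 with a bond order of 0.03. I also note C10-C7 with a bond order of 2.39, O5-C8 with a bond order of 1.71 and C9-O2 with a bond order of 1.99. Inside partner A there are also C8-C6 with a bond order of 1.10 and C6-C9 with a bond order of 1.37.

How far have the forming bonds come? C9-C7 has covered 28% of the way to its product bond order, and O5-C10 has covered 3% of the way to its product bond order. The two forming bonds have made 15% of their change in bond order on average. The blind forecast that the transition state would be early holds: the transition state is early.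

Next, the sequence. At the transition state, C9-C7 is further along than O5-C10. Along the path O5-C10 lags behind C9-C7. I check this against the motion across the saddle point. C9-C7 makes up 93% of the stretching of the two forming bonds in the imaginary mode, and O5-C10 makes up 7% of the stretching of the two forming bonds in the imaginary mode.

On to the orbitals. Which pair lies closer? I write down the HOMO of partner B at -6.6 eV at B3LYP-D3(BJ)/def2-SVP and the LUMO of partner A at -2.0 eV at B3LYP-D3(BJ)/def2-SVP. The gap from the HOMO of partner B to the LUMO of partner A at B3LYP-D3(BJ)/def2-SVP, 4.6 eV, is smaller than the gap from the HOMO of partner A to the LUMO of partner B at B3LYP-D3(BJ)/def2-SVP, 8.5 eV. Then the flow of charge. Partner B has given up 0.24 e of charge at the transition state, and partner A has taken up 0.24 e of charge at the transition state.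

Only the energies remain. The convention comes first: barriers are counted from the separated molecules; unless something else is named they are given in electronic energy, in the gas phase, at ωB97M-V/def2-TZVP//B3LYP-D3(BJ)/def2-SVP. For the whole step, the calculation has a -68.8 kcal/mol reaction energy in electronic energy between the separate, relaxed molecules of the two sides at ωB97M-V/def2-TZVP//B3LYP-D3(BJ)/def2-SVP in the gas phase.

I check the medium next. Going from the gas phase to the SMD (solvation model based on density) continuum model of toluene at B3LYP-D3(BJ)/def2-SVP, in electronic energy, raises the barrier, counted from the separated molecules, by 1.7 kcal/mol. Going from the gas phase to the SMD (solvation model based on density) continuum model of acetonitrile at B3LYP-D3(BJ)/def2-SVP, in electronic energy, raises the barrier, counted from the separated molecules, by 3.0 kcal/mol.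

Now the height of the saddle point. Keeping the structures of the saddle point and of the minima on both sides as B3LYP-D3(BJ)/def2-SVP gave them, the barrier in electronic energy above the separated molecules in the gas phase is 2.8 kcal/mol at B3LYP-D3(BJ)/def2-SVP, 8.4 kcal/mol at M06-2X/6-311+G(d,p), 5.5 kcal/mol at M06-2X/6-31G(d), 5.7 kcal/mol at PBE0-D3(BJ)/def2-TZVP and 9.8 kcal/mol at ωB97M-V/def2-TZVP. The blind forecast of 10.0 kcal/mol for the barrier in electronic energy above the separated molecules at ωB97M-V/def2-TZVP//B3LYP-D3(BJ)/def2-SVP in the gas phase was 0.2 kcal/mol too high, which counts as a hit.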